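In the azide `CC(C)[N:2]=[N+:1]=[N-:7]` an isopropyl group sits on N2, and the chain runs on through N1 to the unsubstituted terminal nitrogen N7. In the alkene `N#C[C:6](C#N)=[CH2:8]` both cyano groups sit on C6, and C8 is a bare methylene end. The whole step is drawn as `CC(C)[N:2]=[N+:1]=[N-:7].N#C[C:6](C#N)=[CH2:8]>>CC(C)[N:2]1[N:1]=[N:7][CH2:8][C:6]1(C#N)C#N`. As drawn, from left to right, this step is a 1,3-dipolar cycloaddition of an azide to an alkene. Two new bonds form, N2-C6 and N7-C8, so the nitrogen with the isopropyl group meets the carbon with the cyano groups. N2-N1 drops to a single bond, and C6-C8 drops to a single bond. The product `CC(C)[N:2]1[N:1]=[N:7][CH2:8][C:6]1(C#N)C#N` is a ring of five atoms, in which N2 carries the isopropyl group and C6 keeps both cyano groups.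

From the structures one would expect the two cyano groups on C6 to make the alkene very electron poor. The forecaster reasoned that the filled orbital of the azide would donate into the empty orbital of the alkene. It reasoned that the isopropyl group on N2 would help this interaction as a mild donor. The forecaster argued that the cyano groups would stabilise a partial negative charge building on C6 and would pull the barrier down relative to a plain alkene. The forecaster judged that two new sigma bonds would outweigh the loss of the alkene pi bond and the cumulated azide bond, and that the step would be clearly exothermic. The forecaster guessed one value for the barrier and one for the reaction energy.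

How high is the climb from the two separated molecules? What follows is electronic energy at ωB97M-V/def2-TZVP on geometries from B3LYP-D3(BJ)/def2-SVP in the gas phase, with each barrier counted from the separated molecules, wherever nothing else is named. The calculation gives a barrier of 15.8 kcal/mol above the separated molecules, in electronic energy at ωB97M-V/def2-TZVP//B3LYP-D3(BJ)/def2-SVP in the gas phase. The blind forecast of 11.0 kcal/mol for the barrier in electronic energy above the separated molecules at ωB97M-V/def2-TZVP//B3LYP-D3(BJ)/def2-SVP in the gas phase lies 4.8 kcal/mol under the calculated value.

The same saddle point can carry other numbers. Level after level on the same structures (the saddle point and the minima on both sides, from B3LYP-D3(BJ)/def2-SVP), the barrier in electronic energy above the separated molecules in the gas phase reads 9.6 kcal/mol at B3LYP-D3(BJ)/def2-SVP, 16.5 kcal/mol at B3LYP/6-31G(d), 13.9 kcal/mol at B3LYP-D3(BJ)/def2-TZVP, 8.2 kcal/mol at PBE0-D3(BJ)/def2-SVP and 15.8 kcal/mol at ωB97M-V/def2-TZVP. Shift by shift, set against B3LYP-D3(BJ)/def2-SVP, B3LYP/6-31G(d)//B3LYP-D3(BJ)/def2-SVP raises the barrier, counted from the separated molecules, by 6.9 kcal/mol; both barriers are in electronic energy in the gas phase. Next, set against B3LYP-D3(BJ)/def2-SVP, B3LYP-D3(BJ)/def2-TZVP//B3LYP-D3(BJ)/def2-SVP raises the barrier, counted from the separated molecules, by 4.3 kcal/mol; both barriers are in electronic energy in the gas phase. Then, set against B3LYP-D3(BJ)/def2-SVP, PBE0-D3(BJ)/def2-SVP//B3LYP-D3(BJ)/def2-SVP lowers the barrier, counted from the separated molecules, by 1.4 kcal/mol; both barriers are in electronic energy in the gas phase.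

Four further comparisons remain. With the first of them, at B3LYP-D3(BJ)/def2-SVP, in electronic energy, a conductor-like polarizable continuum model of acetonitrile in place of the gas phase raises the barrier, counted from the separated molecules, by 1.7 kcal/mol. With the second, at B3LYP-D3(BJ)/def2-SVP, in electronic energy, the SMD (solvation model based on density) continuum model of acetonitrile in place of the gas phase moves the barrier, counted from the separated molecules, by 0.4 kcal/mol: the two values count as about the same. With the third, at B3LYP-D3(BJ)/def2-SVP, in electronic energy, a conductor-like polarizable continuum model of toluene in place of the gas phase moves the barrier, counted from the separated molecules, by 0.8 kcal/mol: the two values count as about the same. With the fourth, at B3LYP-D3(BJ)/def2-SVP, in electronic energy, the SMD (solvation model based on density) continuum model of toluene in place of the gas phase moves the barrier, counted from the separated molecules, by 0.3 kcal/mol: the two values count as about the same.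

What remains is where the step leads. The step has a -11.6 kcal/mol reaction energy between the minima at the two ends of the path, in electronic energy at B3LYP-D3(BJ)/def2-SVP in the gas phase. It also has a -17.7 kcal/mol reaction energy between the minima at the two ends of the path, in electronic energy at ωB97M-V/def2-TZVP//B3LYP-D3(BJ)/def2-SVP in the gas phase. The two sides show a -22.7 kcal/mol reaction energy between the separate, relaxed molecules of the two sides, in electronic energy at ωB97M-V/def2-TZVP//B3LYP-D3(BJ)/def2-SVP in the gas phase. The blind forecast of -36.0 kcal/mol for the reaction energy in electronic energy between the separate, relaxed molecules of the two sides at ωB97M-V/def2-TZVP//B3LYP-D3(BJ)/def2-SVP in the gas phase lies 13.3 kcal/mol under the calculated value.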